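Start with what sits on the atoms that react, as the drawing shows them: `Clc1cccc([C:8]([CH:6]=[C:3]=[O:7])=[O:5])c1.FC(F)(F)[CH:9]=[O:2]>>FC(F)(F)[C@H:9]1[O:5][C:8](c2cccc(Cl)c2)=[CH:6][C:3](=[O:7])[O:2]1`. As drawn, from left to right, this step is a [4+2] cycloaddition of an alpha-oxoketene with a carbonyl compound to a 1,3-dioxin-4-one.

The left-hand molecule has a ketene end. C3 carries O7 by one double bond and C6 by another, and it bears nothing else. C6 bears one hydrogen and links to C8. C8 is a ketone carbon: it is double-bonded to O5, and its third bond goes to a benzene ring with a chlorine meta to that point of attachment. The stretch O5, C8, C6, C3 is the part of this molecule that reacts, with O7 hanging off its end.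

The right-hand molecule is trifluoroacetaldehyde. Its carbonyl carbon C9 bears one hydrogen and the trifluoromethyl group, and its oxygen O2 is bonded to C9 alone. Of this molecule, C9 and O2 react.

Two bonds form, both between the molecules. The ketone oxygen O5 bonds to the aldehyde carbon, so O5-C9 is a new bond. The aldehyde oxygen O2 bonds to the ketene carbon, so C3-O2 is a new bond. Within the old ketone and ketene stretch, O5-C8 drops to a single bond, C8-C6 rises to a double bond, and C6-C3 drops to a single bond. C9-O2 drops to a single bond too.

The product has a new six-membered ring in which C9 sits between O2 and O5, and C9 is now a stereocentre bearing both oxygens, the hydrogen and the trifluoromethyl group. C3 is a ring carbonyl carbon bearing O7 and O2, and C8 keeps the chlorophenyl ring.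

Geometries from B3LYP-D3(BJ)/def2-SVP; on them electronic energies in the gas phase, barriers from the complex of the two partners. Counted from the separated molecules this step's barrier at B3LYP-D3(BJ)/def2-SVP is negative, -5.0 kcal/mol: the two first bind to a complex 9.0 kcal/mol below them, and the saddle point still lies below where they started; so the barriers here count from that complex. The depth of the complex is no sharp number here: in a double-zeta basis close partners borrow each other's basis functions, and that lowers both the complex and the transition state by a few kcal/mol against the separated molecules. This step's barrier is 4.0 kcal/mol at B3LYP-D3(BJ)/def2-SVP and 5.7 kcal/mol at B3LYP-D3(BJ)/def2-TZVP: it moves by +1.7 kcal/mol. That move has a median of +1.7 kcal/mol in its class (248 steps computed alike) and runs from +0.8 kcal/mol to +2.4 kcal/mol in eight of ten: this step lies inside that span. Add the class's median to a barrier at B3LYP-D3(BJ)/def2-SVP: in eight of ten or more of these steps the sum lay within 0.9 kcal/mol of the barrier at B3LYP-D3(BJ)/def2-TZVP; on a next step of the class allow for as much. For this step too the sum came within the allowance: 5.7 kcal/mol, 0.0 kcal/mol from its barrier at B3LYP-D3(BJ)/def2-TZVP; without the median added the miss is 1.7 kcal/mol; this step is one of the 248 steps counted.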